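Let us start with what is on the board: `[N-:4]=[N+:9]=[O:6].CC/[CH:3]=[CH:8]/C>>CC[C@H:3]1[O:6][N:9]=[N:4][C@@H:8]1C`. C3 carries an ethyl group and C8 carries a methyl group, and each of these two alkene carbons keeps one hydrogen. On the other partner, O6 and N4 are the two ends of a chain with N9 in the middle. The drawing asks for two new bonds, O6-C3 and N4-C8, and they close a ring of five atoms: C3, O6, N9, N4 and C8. C3-C8 drops to a single bond, and O6-N9 drops to a single bond.

The step drawn here, read from left to right, is a 1,3-dipolar cycloaddition of nitrous oxide to an alkene.

What would someone standing here with only these structures say? The forecaster reasoned that nitrous oxide would be a reluctant dipole. It thought the linear molecule would have to bend appreciably to reach the cyclic transition state. It expected the two alkyl groups to lift the alkene's occupied pi orbital and help a little, but it expected the substituted alkene ends to offset part of that gain. The forecaster reasoned that trading two pi bonds for two new sigma bonds would pay well. It expected the weak oxygen-nitrogen single bond and the unstable ring to take part of that back. The step should still release energy overall, in the forecaster's view.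

Now we go to the calculation. From here on, energies are given in electronic energy at ωB97M-V/def2-TZVP//B3LYP-D3(BJ)/def2-SVP in the gas phase and a barrier is counted from the separated molecules, unless something else is named. The calculation gives a barrier of 28.2 kcal/mol at ωB97M-V/def2-TZVP//B3LYP-D3(BJ)/def2-SVP in the gas phase, in electronic energy, above the separated molecules. The blind forecast of 32.0 kcal/mol for the barrier in electronic energy above the separated molecules at ωB97M-V/def2-TZVP//B3LYP-D3(BJ)/def2-SVP in the gas phase was 3.8 kcal/mol too high.

Where does the count begin? The same saddle point also carries a barrier of 30.9 kcal/mol at ωB97M-V/def2-TZVP//B3LYP-D3(BJ)/def2-SVP in the gas phase, in electronic energy, above the complex of the two partners. Now we ask the same question at the level that made the geometries. Counted from the complex of the two partners the barrier in electronic energy at B3LYP-D3(BJ)/def2-SVP in the gas phase is 4.0 kcal/mol higher than counted from the separated molecules. One caution: in a basis of this size each partner borrows the other's basis functions once the two are close, which lowers the complex and the transition state by a few kcal/mol against the separated molecules (basis-set superposition).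

Next we keep every structure as it stands and vary the level. With the saddle point and the minima on both sides kept as optimised at B3LYP-D3(BJ)/def2-SVP, the barrier in electronic energy above the separated molecules in the gas phase comes to 22.8 kcal/mol at B3LYP-D3(BJ)/def2-SVP, 27.2 kcal/mol at M06-2X/6-311+G(d,p), 25.7 kcal/mol at PBE0-D3(BJ)/def2-TZVP, 27.5 kcal/mol at ωB97X-D/6-311+G(d,p) and 28.2 kcal/mol at ωB97M-V/def2-TZVP. We can write three of those shifts out one at a time. Set against B3LYP-D3(BJ)/def2-SVP, M06-2X/6-311+G(d,p)//B3LYP-D3(BJ)/def2-SVP raises the barrier, counted from the separated molecules, by 4.4 kcal/mol; both barriers are in electronic energy in the gas phase. Set against B3LYP-D3(BJ)/def2-SVP, PBE0-D3(BJ)/def2-TZVP//B3LYP-D3(BJ)/def2-SVP raises the barrier, counted from the separated molecules, by 2.9 kcal/mol; both barriers are in electronic energy in the gas phase. Set against B3LYP-D3(BJ)/def2-SVP, ωB97X-D/6-311+G(d,p)//B3LYP-D3(BJ)/def2-SVP raises the barrier, counted from the separated molecules, by 4.7 kcal/mol; both barriers are in electronic energy in the gas phase.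

Where does the step lead? The ring closure delivers a -14.8 kcal/mol reaction energy at ωB97M-V/def2-TZVP//B3LYP-D3(BJ)/def2-SVP in the gas phase, in electronic energy, between the separate, relaxed molecules of the two sides. The blind forecast of -17.0 kcal/mol for the reaction energy in electronic energy between the separate, relaxed molecules of the two sides at ωB97M-V/def2-TZVP//B3LYP-D3(BJ)/def2-SVP in the gas phase was 2.2 kcal/mol too low. The path itself has a -11.9 kcal/mol reaction energy at ωB97M-V/def2-TZVP//B3LYP-D3(BJ)/def2-SVP in the gas phase, in electronic energy, between the minima at the two ends of the path. We also write down a -5.8 kcal/mol reaction energy at B3LYP-D3(BJ)/def2-SVP in the gas phase, in electronic energy, between the minima at the two ends of the path.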